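What sits on the reacting atoms of `C/[C:5](=[N:1]\O)[C:2](=[O:4])[N:3](C)C>>C[C:5]([N:1](O)[N:3](C)C)=[C:2]=[O:4]`? The reactant `C/[C:5](=[N:1]\O)[C:2](=[O:4])[N:3](C)C` holds an oxime and a dimethylamide group side by side. C5 bears a methyl group and a double bond to N1, and N1 carries a hydroxyl group. C2, the neighbour of C5, is the carbonyl carbon of the amide: it holds O4 by a double bond and N3 by a single bond, and N3 carries two methyl groups. Sorted by what happens to the bonds, this step stands with steps that start from one molecule, from a public data set, recomputed alike, in which likewise a nitrogen-nitrogen bond forms, a carbon-nitrogen bond breaks, a carbon-carbon single bond becomes a double bond and a carbon-nitrogen double bond becomes a single bond. In the steps of one class the same bonds change and the same ones share an atom; the members have at most 9 non-hydrogen atoms.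

Which bonds change between these atoms? N3 exchanges one partner for another: N3-C2 breaks and N3-N1 forms, both in the same step. C5-N1 drops to a single bond, and C2-C5 rises to a double bond. At the saddle point N1, N3, C2 and C5 form a ring of four atoms, and O4 lies outside it.

What is new in the product `C[C:5](=[C:2]=[O:4])[N:1](O)[N:3](C)C`? It is a ketene: C2 now bears only C5 and O4, each by a double bond. C5 bears the methyl group and N1. N1 has three single bonds, to C5, to its hydroxyl group and to N3, and this new nitrogen-nitrogen link makes the product a hydrazine as well.

On geometries from B3LYP-D3(BJ)/def2-SVP throughout: electronic energies in the gas phase, with barriers from the minimum at the reactant end of the path. At B3LYP/def2-SVP this step's barrier is 68.5 kcal/mol, at B3LYP-D3(BJ)/def2-SVP 67.7 kcal/mol: a move by -0.8 kcal/mol. Its class, 67 steps computed alike, has a median of -0.4 kcal/mol for that change, with eight of ten from -1.0 kcal/mol to 0.0 kcal/mol: this step lies inside that span. In the median the class hardly moves, by -0.4 kcal/mol: what matters is the allowance; take the barrier at B3LYP/def2-SVP of a next step computed alike and add the median of its class; the barrier at B3LYP-D3(BJ)/def2-SVP should lie within 0.6 kcal/mol of that: it held in eight of ten or more of these steps. Two distances for this step: 0.8 kcal/mol between its barriers at B3LYP/def2-SVP and at B3LYP-D3(BJ)/def2-SVP as they stand, 0.4 kcal/mol once the median is added (68.1 kcal/mol): the latter is within the allowance. This step is one of the 67 steps counted.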